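`CO[C:6]1=[CH:3][CH:9]=[CH:7]C1.O=[N+]([O-])[CH:5]=[CH2:1]`

Six carbon atoms, C6, C3, C9, C7, C5 and C1, make up the ring in which all bonds change at the saddle point, and the calculation has this saddle point as exo. Four of these atoms belong to `CO[C:6]1=[CH:3][CH:9]=[CH:7]C1`, a five-membered carbocycle with a methoxy group on C6 and two conjugated double bonds along the chain C6, C3, C9, C7. The other two belong to `[CH2:1]=[CH:5][N+](=O)[O-]`, in which C5 bears the nitro group and C1 is the methylene end. The labelled equation is `CO[C:6]1=[CH:3][CH:9]=[CH:7]C1.O=[N+]([O-])[CH:5]=[CH2:1]>>CO[C@@:6]12C[C@@H:7]([CH:9]=[CH:3]1)[C@H:5]([N+](=O)[O-])[CH2:1]2`. Two bonds form: C6-C1 is a new bond at the carbon with the methoxy group, and C7-C5 is a new bond at the carbon with the nitro group. Inside the carbocycle C6-C3 drops to a single bond, C9-C7 drops to a single bond, and C3-C9 rises to a double bond. In the nitroalkene C1-C5 drops to a single bond. The product `CO[C@]12C=C[C@H](C1)[C@H]([N+](=O)[O-])C2` is bicyclic, with the untouched methylene group of the carbocycle as a bridge of one carbon atom.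

How high does the saddle point lie above the two molecules, and how does that number depend on the level at which it is evaluated? A convention comes before any energy: barriers are counted from the separated molecules; unless something else is named they are given in electronic energy, in the gas phase, at B3LYP-D3(BJ)/def2-SVP. The saddle point and the minima on both sides were optimised at B3LYP-D3(BJ)/def2-SVP, and every other level is a single point on those geometries. At the geometry's own level the step has a 6.3 kcal/mol barrier in electronic energy above the separated molecules at B3LYP-D3(BJ)/def2-SVP in the gas phase. The products of that evaluation come with a reaction energy of -28.1 kcal/mol in electronic energy between the separate, relaxed molecules of the two sides at B3LYP-D3(BJ)/def2-SVP in the gas phase.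

What does the next level give? The single points yield a 15.6 kcal/mol barrier in electronic energy above the separated molecules at B3LYP/6-31G(d)//B3LYP-D3(BJ)/def2-SVP in the gas phase. As for the shift, set against B3LYP-D3(BJ)/def2-SVP, B3LYP/6-31G(d)//B3LYP-D3(BJ)/def2-SVP raises the barrier, counted from the separated molecules, by 9.3 kcal/mol, both in electronic energy in the gas phase. The same single points give a reaction energy of -20.4 kcal/mol in electronic energy between the separate, relaxed molecules of the two sides at B3LYP/6-31G(d)//B3LYP-D3(BJ)/def2-SVP in the gas phase.

The remaining level is treated the same way, and its single points yield a 3.7 kcal/mol barrier in electronic energy above the separated molecules at PBE0-D3(BJ)/def2-SVP//B3LYP-D3(BJ)/def2-SVP in the gas phase. For the whole step they give a reaction energy of -37.6 kcal/mol in electronic energy between the separate, relaxed molecules of the two sides at PBE0-D3(BJ)/def2-SVP//B3LYP-D3(BJ)/def2-SVP in the gas phase. As for its shift, set against B3LYP-D3(BJ)/def2-SVP, PBE0-D3(BJ)/def2-SVP//B3LYP-D3(BJ)/def2-SVP lowers the barrier, counted from the separated molecules, by 2.5 kcal/mol, both in electronic energy in the gas phase.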